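`CC[C:5](=[O:9])/[C:8](c1ccoc1)=[C:7](/C)[O:6][C:2](C)=O>>CC/[C:5]([O:9][C:2](C)=O)=[C:8](\c1ccoc1)[C:7](C)=[O:6]`

`CC[C:5](=[O:9])/[C:8](CC#N)=[C:7](/C)[O:6][C:2](C)=O>>CC/[C:5]([O:9][C:2](C)=O)=[C:8](\CC#N)[C:7](C)=[O:6]`

The two reactions shown share their class: either one, taken from left to right as drawn, is a 1,5-shift of an acyl group between the two oxygens of an enol ester of a 1,3-dicarbonyl compound.

The 3-furyl member and the cyanomethyl member share one frame: a central carbon, C8, flanked by C5, which carries an ethyl group, and by C7, which carries a methyl group, plus an acetyl group whose carbonyl carbon is C2. On the left-hand side of each reaction stands an enol ester. There C8 is double-bonded to C7, C7 holds O6, O6 holds the acetyl carbon C2, and C5 is a ketone carbon with O9 as its carbonyl oxygen. On the right-hand side stands the other enol ester. Here C8 is double-bonded to C5, C5 holds O9, O9 holds C2, and C7 is the ketone carbon with O6 as its carbonyl oxygen. For both reactions alike, O9-C2 forms and O6-C2 breaks. C5-C8 and C7-O6 each rise to a double bond, and O9-C5 and C8-C7 each drop to a single bond. The one group that changes from member to member stands on C8. In the 3-furyl member it is a furan ring, bonded through one of its ring carbons. In the cyanomethyl member it is a methylene carbon carrying a cyano group, which puts the cyano group one carbon out from C8. On both sides of each reaction the group sits directly on C8, an atom whose bonds to C5 and C7 change.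

The same structures, those optimised at B3LYP-D3(BJ)/def2-SVP, are used at both levels; a difference of 1.0 kcal/mol or less is too close to call; above that, the lower reaction energy is the more negative or less positive one; one definition serves both members: right-hand side less left-hand side, taken between the reactant and the product, each at its lowest located minimum; only the level changes; the reaction energies stay electronic and in the gas phase.

The 3-furyl member's reaction energy at B3LYP/def2-SVP amounts to 1.1 kcal/mol, the cyanomethyl member's to 2.6 kcal/mol; the 3-furyl member's reaction energy is the lower of the two, by 1.5 kcal/mol.

At B3LYP-D3(BJ)/def2-SVP the 3-furyl member shows a reaction energy of 0.1 kcal/mol, the cyanomethyl member one of 1.7 kcal/mol; the 3-furyl member's reaction energy is the lower of the two, by 1.6 kcal/mol.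

Run the cyanomethyl member's reaction forwards and the 3-furyl member's backwards, on paper: the energy of that exchange is the cyanomethyl member's reaction energy less the 3-furyl member's.

The step from B3LYP/def2-SVP to B3LYP-D3(BJ)/def2-SVP changes the reaction energy of the 3-furyl member by -1.0 kcal/mol and that of the cyanomethyl member by -0.9 kcal/mol; the difference reads +1.5 kcal/mol at B3LYP/def2-SVP and +1.6 kcal/mol at B3LYP-D3(BJ)/def2-SVP and so changes by 0.1 kcal/mol.

In this class, where 311 pairs of 235 reactions are counted, the median sizes are 0.6 kcal/mol for the shift of a reaction energy and 0.3 kcal/mol for the change of a difference; in eight pairs out of ten the change stays at 1.0 kcal/mol or less; of 104 pairs with a lower member at B3LYP/def2-SVP, that member is still the lower at B3LYP-D3(BJ)/def2-SVP in 61, the other one in 2, and the call is too close in 41; this pair is part of that count.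

If the pair is a new one of this class, take the difference as it stands at B3LYP/def2-SVP and use that value at B3LYP-D3(BJ)/def2-SVP: eight pairs out of ten stay within 1.0 kcal/mol; in 61 of the 104 ranked pairs the lower member stays the same; the 0.3 kcal/mol of a difference compares with 0.6 kcal/mol for a reaction energy on its own: at least double; agreement between the two settings is counted; the accuracy of either level is a separate matter.

For this pair the rule is off by 0.1 kcal/mol, a miss within the 1.0 kcal/mol that covers eight pairs in ten; the ranking is the same both times: the 3-furyl member lies lower at B3LYP/def2-SVP and at B3LYP-D3(BJ)/def2-SVP.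

How often such an estimate holds was counted on some computed cases of the class; for further cases it may hold less often.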